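Which bonds have to be made and broken in `O=[C:9]1[C@H:5]2[CH:11]=[CH:1][C@@H:2]([O:3]1)[CH:10]=[CH:8]2>>O=[C:9]=[O:3].[cH:5]1[cH:11][cH:1][cH:2][cH:10][cH:8]1`? C5-C9 and C2-O3 break, and no bond has to be made between atoms that are not already joined. The reactant `O=[C:9]1[O:3][C@H:2]2[CH:10]=[CH:8][C@@H:5]1[CH:11]=[CH:1]2` is a single bicyclic molecule with eight ring atoms and one carbonyl oxygen outside the rings. C5 and C2 are the bridgeheads, and three two-atom links run between them: C11 and C1, joined by a drawn double bond; C8 and C10, also joined by a drawn double bond; and C9 and O3, the ester link. Any two of these links make a six-membered ring, so the drawing holds three such rings, two of them containing the ester group and one all carbon. On the right stand `O=C=O`, carbon dioxide, and `c1ccccc1`, benzene. The step drawn here, read from left to right, is a retro-Diels-Alder loss of carbon dioxide from the bicyclic adduct of a 2-pyrone and an alkyne.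

Now atom by atom. C9 is bonded to C5, to O3 and to its carbonyl oxygen. Once C5-C9 breaks, C9 is off the carbon framework. O3 is bonded to C9 and C2. Once C2-O3 breaks, O3 stays on C9 alone, and O3-C9 rises to a double bond. So C9 leaves with both its oxygens and ends with two double bonds to oxygen.

The other six carbons are C5, C11, C1, C2, C10 and C8. They already form a closed ring in the reactant, and none of its bonds breaks. In the reactant C11-C1 and C8-C10 are drawn double, while C5-C11, C5-C8, C1-C2 and C2-C10 are drawn single. In benzene all six ring bonds are drawn alike.

What sits at the reacting atoms? C5 carries one hydrogen beside C9, C11 and C8, and its neighbour C9 is the carbonyl carbon. C2 carries one hydrogen beside O3, C1 and C10, so it is the carbon on the ester oxygen. C11, C1, C8 and C10 each carry one hydrogen and nothing else. No ring carbon bears a substituent, and the two oxygens are the only atoms that are not carbon or hydrogen. The two breaking bonds differ in kind: C5-C9 joins two carbons, and C2-O3 joins carbon to oxygen.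

Where on the path does the saddle point of this step stand, and where does that place it among the steps of its class?

Counted from the minimum at the reactant end of the path, the energies are electronic, at B3LYP-D3(BJ)/def2-SVP in the gas phase; how far a bond has come is measured by the share made of its change in Wiberg bond order from end to end of the path. The barrier comes to 13.9 kcal/mol, the reaction energy to -53.8 kcal/mol. The saddle point has C5-C9 at 1.75 Å (bond order 0.65) and C2-O3 at 1.92 Å (bond order 0.46). On the mean the two breaking bonds have come 38% of their way at the saddle point; the 372 steps of its class computed alike show a median of 39%, eight of ten between 36% and 41%: this step lies inside that span. Of these steps the half with a reaction energy of -53.4 kcal/mol or under has its saddle points at a median of 39%, the other half at 39%: within a point of each other: in this class the two halves do not part; this step is of the more downhill half. Three classes, computed alike and ordered by their median reaction energies, each with that median and, behind it, the median of how far the bonds have come at its saddle points: this step's class, 372 steps: -53.4 kcal/mol, 39%; a [2+2] cycloaddition of a ketene with an alkene to a cyclobutanone, 53 steps: -28.4 kcal/mol, 41%; a 1,3-borotropic shift of an allylboron compound, 155 steps: +4.5 kcal/mol, 54%. Of every 100 steps of this step's class 0 have the bond in C5-C9's place further along at the saddle point, 83 the one in C2-O3's place, and in 17 the two are level or no call can be made; in this step C2-O3 is the further along. In this step's class the bonds have come within 3 points of the class's median in eight of ten or more of the steps: so much to allow for on a next step of the class.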